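I start at the reactant end of the path. No new bond exists here. I write the step down as drawn: `C/[N:6]=[N+:3](\C)[N-:9]C(=O)C(F)(F)F.Cl[C:8]#[CH:7]>>C[N:6]1[N:3](C)[N:9](C(=O)C(F)(F)F)[CH:7]=[C:8]1Cl`.

As drawn, from left to right, this step is a 1,3-dipolar cycloaddition of an azimine to an alkyne.

I read the azimine first. Its chain is N6, N3, N9. N6 carries a methyl group and a double bond to N3. N3 carries a second methyl group and the positive formal charge. N9 carries the negative formal charge and the trifluoroacetyl group. The two ends of the chain are N6 and N9. Now the alkyne. C8 carries the chlorine. C7 carries the hydrogen. C8-C7 is drawn as a triple bond.

Now the product. N6 is bonded to C8 and N9 is bonded to C7, so a ring closes. I count its atoms: N6, N3, N9, C7, C8. That makes a ring of five. The chlorine stays on C8. The trifluoroacetyl group stays on N9. Each methyl group stays on its nitrogen. The product carries no formal charge. So two bonds must form: N6-C8 and N9-C7. N6-N3 drops to a single bond. C8-C7 drops to a double bond. I commit to that bookkeeping and go along the path.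

I fix the terms now: the bond orders are of Wiberg's kind, in the IAO basis and the charges are IAO charges. The level is B3LYP-D3(BJ)/def2-SVP in the gas phase and the energies are given in electronic energy, unless something else is named; a barrier is counted from the complex of the two partners.

I look at N6-C8 and N9-C7. At 1% of the stretch of the path in which the bonds change the electronic energy at B3LYP-D3(BJ)/def2-SVP in the gas phase is 6.6 kcal/mol above the complex of the two partners, with N6-C8 at 2.62 Å (bond order 0.06), N9-C7 at 2.55 Å (0.06).

Where does the transition state lie? The transition state comes at 38% of the stretch of the path in which the bonds change.

How high does it stand? The calculation finds a barrier in electronic energy above the complex of the two partners at B3LYP-D3(BJ)/def2-SVP in the gas phase that comes to 14.1 kcal/mol. Beside it stands a barrier in electronic energy above the complex of the two partners at ωB97M-V/def2-TZVP//B3LYP-D3(BJ)/def2-SVP in the gas phase that comes to 17.3 kcal/mol.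

How far have the forming bonds come at that saddle point? The two forming bonds have made 28% of their change in bond order at the transition state, on average: by that measure (under 40% early, over 60% late) it is early; where it lies on the way, in per cent of the stretch, is another measure.

Which of N6-C8 and N9-C7 has come further there? At the transition state, N9-C7 and N6-C8 are about equally far along.

Do these two bonds change together along the path, or one after the other? Along the path N9-C7 and N6-C8 change together.

Where is each of them half changed? N6-C8 is half changed at 55% of the stretch of the path in which the bonds change, and N9-C7 is half changed at 55% of that stretch. The path runs in one stage.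

Now I turn back to N6-C8 and N9-C7. At 99% of the stretch of the path in which the bonds change the electronic energy at B3LYP-D3(BJ)/def2-SVP in the gas phase is 38.1 kcal/mol below the complex of the two partners, with N6-C8 at 1.46 Å (bond order 1.05), N9-C7 at 1.53 Å (0.93).

The point at 99% of that stretch is not the path's end: its energy stands 17.5 kcal/mol above the minimum at the product end of the path. The step has a reaction energy in electronic energy between the minima at the two ends of the path at B3LYP-D3(BJ)/def2-SVP in the gas phase that comes to -55.6 kcal/mol.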